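The forecaster could see the structures, the bonds that change, the level and the medium. It could see no number of the calculation. I start where it started. The step as drawn is `C[C:5][O:4]C.C[SiH:3](C)c1ccoc1>>C[C@@H:5]([O:4]C)[Si:3](C)(C)c1ccoc1`. The step drawn here, read from left to right, is an insertion of a singlet carbene into the Si-H bond of a hydrosilane. Partner A is `C[C:5][O:4]C`, which bears O4 and C5, and partner B is `C[SiH:3](C)c1ccoc1`, which bears Si3 and H3. C5 carries a methyl group and the methoxy oxygen O4. Si3 carries two methyl groups, a furyl ring and H3. In the product, C5 holds both Si3 and the former H3. So C5-Si3 forms, C5-H3 forms and Si3-H3 breaks.

Now the forecaster's chain, one link at a time. It reasoned that a lone pair on O4 would feed the empty orbital of C5. That should calm the carbene and make it less eager for the hydrogen on silicon. The forecaster concluded that the barrier should stand above the separated molecules. It argued that the groups on silicon would keep Si3 at a distance. The forecaster pictured H3 already close to C5 and Si3 still in a long, weak contact. It expected the silicon-hydrogen bond to stay largely intact. The products should lie far downhill, so the forecaster judged that the transition state should be early.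

I turn to the calculation. Energies are given in electronic energy at PBE0-D3(BJ)/def2-TZVP//B3LYP-D3(BJ)/def2-SVP in the gas phase, unless something else is named, and a barrier is counted from the separated molecules. I start with a barrier in electronic energy above the complex of the two partners at PBE0-D3(BJ)/def2-TZVP//B3LYP-D3(BJ)/def2-SVP in the gas phase that comes to 1.4 kcal/mol. The number I want next is a barrier in electronic energy above the separated molecules at PBE0-D3(BJ)/def2-TZVP//B3LYP-D3(BJ)/def2-SVP in the gas phase that comes to -4.0 kcal/mol. The blind forecast of 12.0 kcal/mol for the barrier in electronic energy above the separated molecules at PBE0-D3(BJ)/def2-TZVP//B3LYP-D3(BJ)/def2-SVP in the gas phase came out 16.0 kcal/mol too high. Counted from the separated molecules this barrier is negative: the two first bind to a complex 5.4 kcal/mol below them, and the saddle point still lies below where they started.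

Now the geometry of the saddle point. The optimised structure has C5-Si3 measuring 2.44 Å at the transition state. The forecast of 2.55 Å for C5-Si3 came out 0.11 Å too long, which counts as a hit. For the hydrogen, I read off C5-H3 measuring 2.08 Å. The forecast of 1.55 Å for C5-H3 came out 0.53 Å too short. Then the bond that breaks: it starts with Si3-H3 measuring 1.50 Å at the reactant end of the path and reaches Si3-H3 measuring 1.53 Å at the transition state.

What does each partner pay to get there? The electronic distortion energy of partner B at B3LYP-D3(BJ)/def2-SVP in the gas phase, 6.1 kcal/mol, is larger than that of partner A, 0.6 kcal/mol. Against this stands an electronic interaction energy of -10.7 kcal/mol between the two distorted partners at the transition state at B3LYP-D3(BJ)/def2-SVP in the gas phase.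

Bond orders and charges come next. The bond orders are of Wiberg's kind, in the IAO basis and the charges are IAO charges, at B3LYP-D3(BJ)/def2-SVP. I follow the charge between the partners: partner A has given up 0.05 e of charge at the transition state, and partner B has taken up 0.05 e of charge at the transition state.

How far has each bond come? C5-Si3 stands at 32% of its change in bond order at the transition state, C5-H3 stands at 13% of its change in bond order, and Si3-H3 stands at 15% of its change in bond order. On average the three forming and breaking bonds stand at 20% of their change in bond order. The blind forecast that the transition state would be early holds: this is an early transition state.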